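`CC(C)(C)[C:7]1=[CH:3][CH2:1][CH2:4]1>>CC(C)(C)[C:7]([CH:3]=[CH2:1])=[CH2:4]`

`CO[C:7]1=[CH:3][CH2:1][CH2:4]1>>CO[C:7]([CH:3]=[CH2:1])=[CH2:4]`

As drawn, from left to right, either reaction is an electrocyclic ring opening of a cyclobutene.

A single group separates the two structures: the tert-butyl member has a tert-butyl group on C7, and the methoxy member has a methoxy group there, attached through oxygen. Each reactant is a cyclobutene, a ring of four carbon atoms with one double bond. The ring runs C7, C3, C1, C4 and back to C7, with the double bond between C7 and C3 and methylene carbons at C1 and C4. In both reactions the ring bond C1-C4 breaks, and no new bond forms between separate atoms. C3-C7 drops to a single bond, while C1-C3 and C7-C4 each rise to a double bond. The changed group stands on C7, an atom of the ring double bond and next to C4, one end of the breaking bond. Each product is an open-chain butadiene, its carbons in the order C1, C3, C7, C4.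

Which barrier is the lower is said only for gaps over 1.0 kcal/mol; either member's barrier starts from the reactant at its lowest located minimum; one set of geometries, from B3LYP-D3(BJ)/def2-SVP, serves both kinds of energy, and the harmonic frequencies come from there too; the level B3LYP-D3(BJ)/def2-SVP and the gas phase hold for every barrier here; zero-point-corrected means that the zero-point energy of the harmonic vibrations is added to the electronic energy.

For the tert-butyl member the barrier in electronic energy is 36.9 kcal/mol, for the methoxy member it is 38.4 kcal/mol, a gap of 1.5 kcal/mol with the tert-butyl member as the lower.

The tert-butyl member comes to a barrier of 35.1 kcal/mol in the zero-point-corrected energy, the methoxy member to one of 36.4 kcal/mol: the tert-butyl member has the lower one, by 1.3 kcal/mol.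

Between electronic energy and the zero-point-corrected energy the two barriers move by -1.8 kcal/mol (the tert-butyl member) and -2.0 kcal/mol (the methoxy member); the gap, the methoxy member's barrier less the tert-butyl member's, goes from +1.5 kcal/mol to +1.3 kcal/mol: a move of 0.2 kcal/mol.

Taking the counted pairs of the class together, 177 pairs of 120 reactions, barriers move by 1.8 kcal/mol in the median, gaps by 0.1 kcal/mol, each taken without its sign; in eight of ten pairs the gap moves by 0.3 kcal/mol at most; the order that is called in electronic energy, in 110 pairs, stands in the zero-point-corrected energy in 109, is turned round in none and is too close to call in 1; the count holds this pair too.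

With a further pair of the class in view, take the gap in electronic energy as the estimate of the gap in the zero-point-corrected energy, usually to within 0.3 kcal/mol; against a gap's 0.1 kcal/mol, a barrier's own median move is 1.8 kcal/mol: twice as much or more; these numbers leave aside how near the harmonic treatment comes to the truth.

This pair's gap moves by 0.2 kcal/mol, within the 0.3 kcal/mol that eight of ten keep; and the order stands: the lower barrier is the tert-butyl member's in electronic energy and in the zero-point-corrected energy.

How often such an estimate holds was counted on some computed cases of the class; for further cases it may hold less often.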